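Let us start with what is common to both routes, the two molecules on the board, written with their labels: `c1ccc([N-:5][N+:6]#[CH:2])cc1` and `CC(C)[C:3]#[CH:7]`. In the three-atom chain of the larger molecule, C2 carries one hydrogen and a triple bond to N6, N6 carries the formal positive charge, and N5 carries the formal negative charge and the phenyl ring. In the smaller molecule, C3 bears the isopropyl group, C7 bears a hydrogen, and a triple bond joins the two. Whatever else happens, the two ends of the chain, C2 and N5, must each find one carbon of that triple bond. Two bonds form on each route, a five-membered ring closes, and the phenyl ring stays on N5. At each transition state the reacting atoms form a ring of five atoms.

Now the fork. We can draw the pairing one way: `c1ccc([N-:5][N+:6]#[CH:2])cc1.CC(C)[C:3]#[CH:7]>>CC(C)[c:3]1[cH:2][n:6][n:5](-c2ccccc2)[cH:7]1`. Here C2-C3 forms and N5-C7 forms, and the product is `CC(C)[c:3]1[cH:2][n:6][n:5](-c2ccccc2)[cH:7]1`. In that ring C7 stands between C3 and N5, with the isopropyl group and the phenyl ring on atoms that share no bond. Or we draw the pairing the other way: `c1ccc([N-:5][N+:6]#[CH:2])cc1.CC(C)[C:3]#[CH:7]>>CC(C)[c:3]1[n:5](-c2ccccc2)[n:6][cH:2][cH:7]1`. Here C2-C7 forms and N5-C3 forms, and the product is `CC(C)[c:3]1[cH:7][cH:2][n:6][n:5]1-c1ccccc1`, with the two groups on neighbouring ring atoms. We name the routes by what the substituted carbon C3 binds to: the substituted carbon at carbon path and the substituted carbon at nitrogen path.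

That leaves us with open questions. How far have the new bonds come at each transition state? How high is each barrier? And what, if anything, sets the two saddle points apart?

We need a yardstick for the bonds. By bond order is meant the Wiberg bond order in the IAO basis, at B3LYP-D3(BJ)/def2-SVP. We take the substituted carbon at carbon path and look at its saddle point: C2-C3 has covered 18% of the way to its product bond order at the transition state of the substituted carbon at carbon path, and N5-C7 has covered 14% of the way to its product bond order. We move across the board to the substituted carbon at nitrogen path: C2-C7 has covered 18% of the way to its product bond order at the transition state of the substituted carbon at nitrogen path, and N5-C3 has covered 11% of the way to its product bond order.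

Next come the heights, and we fix our convention: unless something else is named, barriers are counted from the separated molecules and given in electronic energy, in the gas phase, at ωB97M-V/def2-TZVP//B3LYP-D3(BJ)/def2-SVP. Setting the two saddle points against each other, from the substituted carbon at carbon path to the substituted carbon at nitrogen path the barrier in electronic energy above the separated molecules at ωB97M-V/def2-TZVP//B3LYP-D3(BJ)/def2-SVP in the gas phase goes down by 2.2 kcal/mol, from 9.6 kcal/mol to 7.4 kcal/mol. Back at the fork, the substituted carbon at nitrogen path is favoured over the substituted carbon at carbon path, of the paths computed.

Now we go through the differences one question at a time. Do the two products differ in energy? The reaction energy in electronic energy between the separate, relaxed molecules of the two sides at ωB97M-V/def2-TZVP//B3LYP-D3(BJ)/def2-SVP in the gas phase on the substituted carbon at carbon path, -108.5 kcal/mol, and that on the substituted carbon at nitrogen path, -108.6 kcal/mol, are about the same. Where do the saddle points stand along their paths? The transition state is early in both paths, and the mean share of their change in bond order that the two forming bonds have made at the transition state of the substituted carbon at carbon path, 16%, and that at the transition state of the substituted carbon at nitrogen path, 15%, are about the same. How evenly do the two new bonds grow on each path? The synchronicity at the transition state of the substituted carbon at carbon path, 0.86, is larger than that at the transition state of the substituted carbon at nitrogen path, 0.76. On the substituted carbon at carbon path, does either new bond run ahead of its partner? C2-C3 and N5-C7 are about equally far along at the transition state of the substituted carbon at carbon path.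

One line remains for the board, the same two barriers taken from the calculation that produced the geometries: the barrier in electronic energy above the separated molecules at B3LYP-D3(BJ)/def2-SVP in the gas phase on the substituted carbon at nitrogen path, 3.4 kcal/mol, is lower than that on the substituted carbon at carbon path, 6.1 kcal/mol.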